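Bonds to make and break, by atom label, start from the drawing: `C[C:1](=[O:2])[N-:9][N+:5]#[C:7]c1ccccc1F>>C[c:1]1[o:2][c:7](-c2ccccc2F)[n:5][n:9]1`. As drawn, from left to right, this step is a ring closure of an N-acyl nitrile imine to a 1,3,4-oxadiazole. C7-O2 is the one bond to make, and no pair of bonded atoms has to come apart. In the reactant the chain of reacting atoms runs O2, C1, N9, N5, C7. C1 carries a methyl group and a double bond to O2, and it is singly bonded to N9, which bears the formal negative charge. N5 bears the formal positive charge and is triply bonded to C7. C7 carries a phenyl ring with a fluorine on the ring carbon next to the point of attachment. The new bond joins the two ends of the chain and closes a five-membered ring of C1, O2, C7, N5 and N9. The product as drawn has no formal charges. C1-O2 drops to a single bond, N9-C1 rises to a double bond, and C7-N5 is drawn as a double bond where the reactant has a triple one. A solvent model enters by single points alone, on the geometries optimised in the gas phase; one level serves throughout, B3LYP-D3(BJ)/def2-SVP, and the energies are electronic; the zero of every barrier is the reactant at its lowest located minimum. This step's barrier stands at 6.3 kcal/mol in the gas phase and at 7.6 kcal/mol in a conductor-like polarizable continuum model of acetonitrile: the change of medium shifts the barrier by +1.3 kcal/mol. In the class as counted, 134 steps, the shift of the barrier has +1.5 kcal/mol as its median and +0.6 kcal/mol to +1.9 kcal/mol as the span of eight in ten; this step belongs to those counted and lies within that span. Where a further step of this class comes in, the barrier in the conductor-like model of acetonitrile is estimated as the one in the gas phase plus 1.5 kcal/mol, in most cases within 0.9 kcal/mol (so far does the span reach from its median); what the margin covers is the shift's spread among the counted steps, not a model's error; the margin of this class is larger than half of its median shift (0.9 kcal/mol against 1.5 kcal/mol): in eight of ten counted steps the barrier shifts the same way, by +0.6 kcal/mol at one end and +1.9 kcal/mol at the other. Carried out on this step, the rule gives 6.3 kcal/mol plus 1.5 kcal/mol, that is 7.8 kcal/mol, beside 7.6 kcal/mol computed in the conductor-like model of acetonitrile; the gap, 0.2 kcal/mol, lies inside the margin; without the 1.5 kcal/mol of the rule the gap is 1.3 kcal/mol.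

How often such an estimate holds was counted on some computed cases of the class; for further cases it may hold less often.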